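`NC(=O)[C@@H]1C[C@H](O)C[N:5]1Cc1ccc(OCc2cccc(F)c2)cc1.[CH3:6][Cl:7]`

Reading the drawing: N5 sits in a saturated ring and carries three carbons. One ring neighbour bears the carboxamide group. The other ring neighbour is a methylene, and the next ring carbon holds the hydroxyl group. The third carbon on N5 is a benzyl methylene leading to an aryl ring with a fluorinated benzyl ether at its far end. C6 is a plain methyl carbon with Cl7 on it. We ran OrbMol v2, a neural network potential.

The step as drawn: `NC(=O)[C@@H]1C[C@H](O)C[N:5]1Cc1ccc(OCc2cccc(F)c2)cc1.[CH3:6][Cl:7]>>NC(=O)[C@@H]1C[C@H](O)C[N@+:5]1(Cc1ccc(OCc2cccc(F)c2)cc1)[CH3:6].[Cl-:7]`

N5-C6 forms and C6-Cl7 breaks. The product side has N5 with a formal positive charge and chloride as a separate ion.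

In kind, the step is an SN2 attack on an alkyl halide by a tertiary amine.

The forecaster reasoned that charge separating between two neutral partners would get no outside stabilisation. It thought the nitrogen a fairly good nucleophile with its three alkyl-type substituents. The carboxamide and benzyl groups should shield N5, though the forecaster judged that the small methyl electrophile would limit the penalty. It expected the carboxamide group to weaken the nucleophile slightly. The forecaster assumed that the amide hydrogens could reach the departing chloride and ease its loss. It reasoned that only part of this help would appear in the barrier. Even so, internal assistance should bring the barrier below that of a simple trialkylamine with chloromethane.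

The forecaster pictured a late transition state with C6-Cl7 stretched well past its normal length. It expected N5-C6 to be longer there than in the product because the shielding around N5 would keep the two atoms apart.

Now the geometry. The optimised structures have a C6-Cl7 distance of 1.79 Å at the reactant end of the path and an N5-C6 distance of 1.50 Å at the product end of the path. The saddle point shows 1.95 Å for N5-C6 and 2.35 Å for C6-Cl7 at the transition state. For the nitrogen side, the forecast of 2.00 Å for N5-C6 was 0.05 Å too long, which counts as a hit. The forecast of 2.40 Å for C6-Cl7 was 0.05 Å too long, which counts as a hit.

Wiberg bond orders and charges come from GFN2-xTB. The calculation has N5-C6 with a bond order of 0.42 at the transition state and C6-Cl7 with a bond order of 0.48.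

Which partner gives and which takes? The substrate has given up charge at the transition state, and the chloromethane has taken up charge at the transition state.

How high is the climb? Numbers mean electronic energy, gas phase, with barriers from the complex of the two partners, where nothing else is named. For this step the calculation finds a barrier of 41.3 kcal/mol. Only one starting conformer was followed. The blind forecast of 25.0 kcal/mol for the barrier was 16.3 kcal/mol too low. The potential imitates ωB97M-V/def2-TZVPD.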